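What becomes of the bonds in `CC(C)(C)O[C:6]1=[CH:3][C@H:1](C)[N:8]=[N:5][CH2:2]1>>CC(C)(C)O[C:6](/[CH:3]=[CH:1]\C)=[CH2:2].[N:5]#[N:8]`, and what does the calculation make of its two sides? A tert-butoxy group sits on C6, next to the reacting methylene carbon C2, and a methyl group sits on the other reacting carbon, C1, which is a stereocentre as drawn. The step drawn here, read from left to right, is a retro-Diels-Alder loss of dinitrogen from a 3,6-dihydropyridazine to a diene. The left side is one molecule, a six-membered ring of four carbons and two nitrogens that holds a nitrogen-nitrogen double bond and a carbon-carbon double bond. The right side is two molecules: the open-chain diene `[CH2:2]=[C:6](/[CH:3]=[CH:1]\C)OC(C)(C)C` and dinitrogen `[N:5]#[N:8]`. Two bonds break, C1-N8 and C2-N5, and no new bond joins atoms that stand apart on the left side. With those two bonds gone, the ring is open and N5 and N8 make up the dinitrogen, where N5-N8 rises to a triple bond. In the carbon chain, C1-C3 rises to a double bond, C6-C2 rises to a double bond and C3-C6 drops to a single bond. C1 is a stereocentre no longer: on the product side it is a doubly bonded carbon, and the drawing puts its methyl group cis to C6 across C1-C3. C2 is the unsubstituted methylene end of the diene. Everything here is at B3LYP-D3(BJ)/def2-SVP in the gas phase, the geometries and harmonic frequencies too; in this class one molecule becomes two; both reaction energies are taken between the separate, relaxed molecules of the two sides, the reactant side's energy being taken off the product side's; 298.15 K, every species an ideal gas at 1 atm. This step's reaction energy: -30.7 kcal/mol in electronic energy, -46.5 kcal/mol in free energy; the correction is -15.8 kcal/mol. By itself the entropy term is -13.3 kcal/mol: each of the two products has translation and rotation of its own, where the one reactant had a single share; the rest of the correction, -2.5 kcal/mol, is zero-point energy and thermal enthalpy. For the 8,144 computed steps of whatever class in which one molecule becomes two, the largest with 24 non-hydrogen atoms, the corrections have their median at -15.1 kcal/mol; -17.1 kcal/mol to -13.3 kcal/mol holds four in five; without a class to go by, the estimate is the electronic reaction energy less 15.1 kcal/mol, give or take 2.0 kcal/mol. That margin comes from the steps counted, most of which lose a small molecule, and does not hold for every class: many steps that split a molecule take off about 18 kcal/mol. Counting this class alone, 345 steps give a median correction of -14.8 kcal/mol, four in five between -15.4 kcal/mol and -14.1 kcal/mol; the step told here stands under that range. To estimate the reaction energy in free energy of a further step of this class, take 14.8 kcal/mol off its electronic reaction energy and allow 0.7 kcal/mol, as far as that range reaches from the median; the two margins come from how far the corrections scatter; the error of the level itself is in neither. On this step, by the count of molecules alone, -30.7 kcal/mol less 15.1 kcal/mol gives -45.8 kcal/mol, 0.7 kcal/mol from the computed -46.5 kcal/mol: inside the count's margin of 2.0 kcal/mol. By the class's median, -30.7 kcal/mol less 14.8 kcal/mol, the estimate for this step is -45.5 kcal/mol: a gap of 1.0 kcal/mol to the computed -46.5 kcal/mol, outside the class's margin of 0.7 kcal/mol; of the two the rule by the count of molecules lands nearer.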